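In `C[C:4]1=[CH:5][C:9](=O)[C@H:3]1c1ccco1>>C/[C:4]([CH:5]=[C:9]=O)=[CH:3]\c1ccco1` the one bond that has to be broken is C9-C3, and it breaks between the carbonyl carbon C9 and the saturated ring carbon C3. As drawn, from left to right, this step is an electrocyclic ring opening of a cyclobutenone to a vinylketene.

The reactant is a four-membered ring of carbon atoms, with C3, C4, C5 and C9 in that order around it, a double bond between C4 and C5, and a carbonyl group at C9. C3 is the saturated ring carbon: it bears a hydrogen and a furan ring, joined through the furan carbon next to the furan oxygen, and it is a stereocentre as drawn. C4 carries a methyl group, C5 a hydrogen, and C9 the carbonyl oxygen.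

C9-C3 breaks, and this is the one ring bond that is lost, so the ring opens to a chain. C9-C5 rises to a double bond, C4-C3 rises to a double bond, and C5-C4 drops to a single bond. No two atoms that were unbonded in the reactant become bonded: the four carbons stay linked in the order C3, C4, C5, C9. None of these changes touches the furan ring, the methyl group or the carbon-oxygen bond at C9.

What is new in the product is the pair of double bonds C9-C5 and C4-C3. C9 now bears only C5 and the oxygen, with a double bond to each, and C5 keeps its hydrogen. C3 bears its hydrogen and the furan ring on a double bond and is no longer a stereocentre; as drawn, the furan ring on C3 and the methyl group on C4 stand on the same side of that bond.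

B3LYP-D3(BJ)/def2-SVP for energies, geometries and harmonic frequencies alike, an ideal gas at 298.15 K and 1 atm; in this class one molecule passes through the saddle point, and barriers count from the minimum at the reactant end of the path. Added here are the changes in zero-point energy and thermal enthalpy and the entropy term, which is minus the temperature times the change in entropy. In electronic energy 19.1 kcal/mol, in free energy 17.7 kcal/mol: this reaction's correction comes to -1.4 kcal/mol. 96 reactions of the class are counted: their median correction is -1.4 kcal/mol, and four of five run from -2.0 kcal/mol to -1.0 kcal/mol; here it lies inside that range. Taking 1.4 kcal/mol off the electronic barrier of each of these reactions gave the one in free energy to within 0.6 kcal/mol in at least four cases in five: the margin to keep. 19.1 kcal/mol less 1.4 kcal/mol leaves 17.7 kcal/mol; computed: 17.7 kcal/mol; the gap, 0.0 kcal/mol, lies inside the margin.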